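`C[CH:1]=[C:8]=O.COC[CH:7]=[O:4]>>COC[C@H:7]1[C@H:1](C)[C:8](=O)[O:4]1`

`O=[C:8]=[CH:1]F.COC[CH:7]=[O:4]>>COC[C@@H:7]1[C@@H:1](F)[C:8](=O)[O:4]1`

Each of the two reactions drawn here, read from left to right, is a [2+2] cycloaddition of a ketene with a carbonyl compound to a beta-lactone.

The same aldehyde, methoxyacetaldehyde, enters both reactions, with C7 as its carbonyl carbon and O4 as its carbonyl oxygen. Its methoxymethyl group sits on C7 and stays outside the bond changes drawn. Each partner is a ketene, in which C8 is the central carbon, double-bonded to C1 and to its own oxygen. In both members two bonds form, C1-C7 and C8-O4, and no bond breaks outright: C1-C8 drops to a single bond, and C7-O4 drops to a single bond. The one change lies on C1, which carries one hydrogen and, beside it, a methyl group in the methyl member and a fluorine atom in the fluoro member. That group stands directly on an atom that gains a bond. Each product is a four-membered ring of C1, C7, O4 and C8, a beta-lactone with C8 as its carbonyl carbon.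

The barriers are given in electronic energy, in the gas phase; both members' barriers are counted from the separated molecules; no lower barrier is named where the two lie within 1.0 kcal/mol; both levels use one set of geometries, optimised at B3LYP-D3(BJ)/def2-SVP.

The barriers at B3LYP-D3(BJ)/def2-SVP are 18.1 kcal/mol for the methyl member and 7.4 kcal/mol for the fluoro member, a gap of 10.7 kcal/mol with the fluoro member as the lower.

At ωB97M-V/def2-TZVP the barrier is 21.9 kcal/mol for the methyl member and 11.0 kcal/mol for the fluoro member: the fluoro member has the lower barrier, by 10.9 kcal/mol.

The change from B3LYP-D3(BJ)/def2-SVP to ωB97M-V/def2-TZVP moves the methyl member's barrier by +3.8 kcal/mol and the fluoro member's by +3.6 kcal/mol; with its sign, as the fluoro member's barrier less the methyl member's, the gap reads -10.7 kcal/mol and then -10.9 kcal/mol: a move of 0.2 kcal/mol.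

Over 461 counted pairs, made of 357 reactions of this class, 4.7 kcal/mol is the median size of a barrier's move and 0.7 kcal/mol that of a gap's; eight of ten gaps move by 1.5 kcal/mol or less; the order that is called at B3LYP-D3(BJ)/def2-SVP, in 338 pairs, stands at ωB97M-V/def2-TZVP in 306, is turned round in 4 and is too close to call in 28; this pair is among those counted.

Turning to a further pair of the class, the gap at B3LYP-D3(BJ)/def2-SVP stands for the gap at ωB97M-V/def2-TZVP, give or take 1.5 kcal/mol in eight cases of ten; the barriers themselves move at least twice as far: 4.7 kcal/mol in the median against 0.7 kcal/mol; how true either level is lies outside these numbers.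

Worked on this pair: a move of 0.2 kcal/mol, within the allowance of 1.5 kcal/mol; the fluoro member has the lower barrier at B3LYP-D3(BJ)/def2-SVP and at ωB97M-V/def2-TZVP alike: the order holds.

How often such an estimate holds was counted on some computed cases of the class; for further cases it may hold less often.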